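Which bonds have to be made and broken to get from one side of `O=[C:4]=[CH:5]/[CH:8]=[CH:9]\[CH:7]=[CH:6]/OC(F)(F)F>>O=[C:4]1[CH:5]=[CH:8][CH:9]=[CH:7][C@@H:6]1OC(F)(F)F` to the other?

C4-C6 is the bond to be made, and among the bonds that give something up, C4-C5, C8-C9 and C7-C6 each drop to a single bond. The step drawn here, read from left to right, is a six-electron ring closure of a dienylketene to a cyclohexa-2,4-dienone.

On the left stands `O=[C:4]=[CH:5]/[CH:8]=[CH:9]\[CH:7]=[CH:6]/OC(F)(F)F`, an open chain with a ketene unit at one end, and C4 is the central carbon of that unit. At the other end of the chain lies C6, which bears the trifluoromethoxy group through its oxygen and is joined to C7 by a double bond. The double bond C8-C9 in the middle of the chain is drawn with C5 and C7 on the same side.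

On the right stands `O=[C:4]1[CH:5]=[CH:8][CH:9]=[CH:7][C@@H:6]1OC(F)(F)F`, a ring of six carbons with a carbonyl group as one of its members. The new bond C4-C6 joins the two ends of the chain, and C4 is now the carbonyl carbon of the ring. Along the former chain, C5-C8 rises to a double bond and C9-C7 rises to a double bond. C6 is now a saturated ring carbon beside C4, and the drawing gives this stereocentre one configuration.

For both reaction energies the reactant side's energy is taken off the product side's: a difference between the minima at the two ends of the path; throughout this class one molecule becomes another; everything here is at B3LYP-D3(BJ)/def2-SVP in the gas phase, the geometries and harmonic frequencies too; 298.15 K, every species an ideal gas at 1 atm. This step's reaction energy: -21.2 kcal/mol in electronic energy, -18.0 kcal/mol in free energy; the correction is +3.2 kcal/mol. This correction is made of +1.1 kcal/mol in zero-point energy and thermal enthalpy and +2.1 kcal/mol in the entropy term. Over 550 computed steps of every class in which one molecule becomes another (up to 23 non-hydrogen atoms), the middle one of the corrections is +0.7 kcal/mol; four in five stay between -1.8 kcal/mol and +3.6 kcal/mol; for a step whose class is not counted, that gives: electronic reaction energy plus 0.7 kcal/mol, margin 2.9 kcal/mol. The 67 steps counted for this class have their median correction at +2.8 kcal/mol, and four in five of the corrections lie between +2.4 kcal/mol and +3.3 kcal/mol; the step told here stands inside that range. On a further step of the class the estimate of the reaction energy in free energy is its electronic reaction energy plus 2.8 kcal/mol, give or take 0.5 kcal/mol (how far that range reaches from its median); the margins told here describe the correction's spread, not the reaction energy's accuracy. On this step, by the count of molecules alone, -21.2 kcal/mol plus 0.7 kcal/mol gives -20.5 kcal/mol, 2.5 kcal/mol from the computed -18.0 kcal/mol: inside the count's margin of 2.9 kcal/mol. By the class's median, -21.2 kcal/mol plus 2.8 kcal/mol, the estimate for this step is -18.4 kcal/mol: a gap of 0.4 kcal/mol to the computed -18.0 kcal/mol, inside the class's margin of 0.5 kcal/mol; on this step the class's rule is the closer of the two.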